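`[CH2:2]=[S+:5][O-:1].Fc1c(F)c(F)c([C:3]#[CH:7])c(F)c1F`

Notes to self on this one. Start with the ring of reacting atoms: at the saddle point it holds five of them, in the order C2, C3, C7, O1, S5. The step as drawn, labels on: `[CH2:2]=[S+:5][O-:1].Fc1c(F)c(F)c([C:3]#[CH:7])c(F)c1F>>Fc1c(F)c(F)c([C:3]2=[CH:7][O:1][S:5][CH2:2]2)c(F)c1F`. As drawn, from left to right, this step is a 1,3-dipolar cycloaddition of a sulfine (a thiocarbonyl oxide) to an alkyne.

The left partner is the sulfine, a chain of three heavy atoms: C2, S5, O1. C2 is a methylene end, with two hydrogens on it and a double bond to S5. S5 carries the formal positive charge. O1, at the other end of the chain, carries the formal negative charge and is bonded to S5 alone. S5 has C2 and O1 as its only neighbours, and the two hydrogens on C2 are the only substituents the sulfine bears.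

The right partner is a terminal alkyne, with C3 and C7 joined by the triple bond. C7 bears one hydrogen. C3 bears an aromatic six-membered ring of carbons, with fluorine on each of the five ring positions open to it. The ring carbon bonded to C3 carries no fluorine itself, but both of its ring neighbours do. So the reacting atoms of the alkyne are a hydrogen-bearing carbon and an aryl-bearing carbon, and every fluorine stands on the aromatic ring.

Now read across to the product. It has a new five-membered ring, running C3, C7, O1, S5, C2 and back to C3, with three carbons, one oxygen and one sulfur. Two bonds form: C2-C3 joins the methylene end to the aryl-bearing alkyne carbon, and O1-C7 joins the oxygen to the hydrogen-bearing alkyne carbon. C2-S5 drops to a single bond. C3-C7 is drawn triple on the left and double on the right, and that double bond lies in the new ring. S5-O1 is drawn single on both sides. The formal charges on S5 and O1 are gone from the product. In the product, C2 has its two hydrogens, S5 and C3 around it, and the aromatic ring is still on C3.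

Counted from the complex of the two partners, the energies are electronic, at B3LYP-D3(BJ)/def2-SVP in the gas phase; how far a bond has come is measured by the share made of its change in Wiberg bond order from end to end of the path. 20.5 kcal/mol is the barrier, -58.5 kcal/mol the reaction energy. The saddle point in numbers: C2-C3 2.34 Å (bond order 0.30) and O1-C7 2.01 Å (bond order 0.37). There the two forming bonds have come 30% of their way on the mean; in its class, 405 steps computed alike, the median is 30% and eight of ten lie between 28% and 31%: this step lies at that median. Halved at the median of their reaction energies, -57.5 kcal/mol, these steps show a median of 29% at the saddle points of the more downhill half and of 30% in the other half: within a point of each other: in this class the two halves do not part; this step is of the more downhill half. Its class beside two others computed alike, in the order of their median reaction energies; each gives that median and the median of how far the bonds have come at the saddle points: this step's class, 405 steps: -57.5 kcal/mol, 30%; a Wolff rearrangement, 90 steps: -23.2 kcal/mol, 40%; a loss of dinitrogen from a 2,5-disubstituted tetrazole to a nitrile imine, 74 steps: +20.4 kcal/mol, 68%. Within 2 points of the median of this step's class: there lie eight of ten or more of its steps, and so much a next step of the class has to allow for. The def2-SVP basis is too small for the bonds of oxidised sulfur. With the geometries unchanged, a better level, ωB97M-V/def2-TZVP, gives this step a barrier of 27.6 kcal/mol and a reaction energy of -47.6 kcal/mol. At ωB97M-V/def2-TZVP the median reaction energy for this step's class would be about -50 kcal/mol in place of -57.5 kcal/mol. At ωB97M-V/def2-TZVP the median reaction energy for the Wolff rearrangement would be about -33 kcal/mol in place of -23.2 kcal/mol.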